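`C[C:8]#[C:3]C.Fc1c(F)c(F)c([S:5][OH:6])c(F)c1F>>C/[CH:8]=[C:3](\C)[S@:5](c1c(F)c(F)c(F)c(F)c1F)=[O:6]`

`C[C:8]#[C:3]C.CC(C)(C)[S:5][OH:6]>>CC(C)(C)[S@:5](/[C:3](C)=[CH:8]/C)=[O:6]`

The two reactions shown share their class: either one, taken from left to right as drawn, is a syn addition of a sulfenic acid to an alkyne over five centres, giving the vinyl sulfoxide.

The pentafluorophenyl member and the tert-butyl member start from the same alkyne, with a methyl group on each of C3 and C8, and their sulfenic acids share the same working end: S5 bonded to O6, with H6 on O6. The left-hand side of each reaction holds two separate molecules, the alkyne and the sulfenic acid. The right-hand side holds one molecule, the vinyl sulfoxide, and every atom from the left is found in it.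

The right-hand side has two bonds that the left-hand side lacks: C8-H6 and C3-S5. O6-H6 is gone. C8-C3 is drawn triple on the left and double on the right. The link between sulfur and oxygen is drawn single on the left and double on the right.

The one group that is changed stands on S5. In the pentafluorophenyl member it is a six-membered carbon ring joined to S5 through one ring carbon, with a fluorine on each of the other five. In the tert-butyl member it is a carbon bearing three methyl groups, joined to S5 through that carbon. S5 is an atom whose bonds change, so the group stands directly on such an atom on both sides. On the left, S5 links it to O6; on the right, S5 links it to both O6 and C3. The fluorines and the methyl groups of the changed group lie further off.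

A difference of 1.0 kcal/mol or less is too close to call; above that, the lower reaction energy is the more negative or less positive one; right-hand side less left-hand side, taken between the separate, relaxed molecules of the two sides: that is either member's reaction energy; the structures of reactants and products were optimised once, in the gas phase, and both media use them; what is compared throughout is the electronic reaction energy at B3LYP-D3(BJ)/def2-SVP.

In the gas phase the pentafluorophenyl member shows a reaction energy of -19.3 kcal/mol, the tert-butyl member one of -23.1 kcal/mol, so that the tert-butyl member lies 3.8 kcal/mol lower.

The pentafluorophenyl member's reaction energy in a conductor-like polarizable continuum model of toluene amounts to -19.1 kcal/mol, the tert-butyl member's to -22.6 kcal/mol: a difference of 3.5 kcal/mol, and the tert-butyl member lies lower.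

The difference, the tert-butyl member's reaction energy less the pentafluorophenyl member's, is itself a reaction energy: that of a formal exchange, the tert-butyl member's reaction run forwards and the pentafluorophenyl member's run backwards.

Between the gas phase and the conductor-like model of toluene the shifts in reaction energy are +0.2 kcal/mol for the pentafluorophenyl member, +0.5 kcal/mol for the tert-butyl member; the difference between the two changes by 0.3 kcal/mol, from -3.8 kcal/mol to -3.5 kcal/mol.

For 217 pairs from 172 reactions of the class, a reaction energy shifts by 0.5 kcal/mol in the median, a difference by 0.3 kcal/mol (sizes only); eight in ten differences change by 0.5 kcal/mol at most; ranking is possible in the gas phase for 144 pairs: in the conductor-like model of toluene the ranking comes out the same in 137, opposite in none, too close to call in 7; this pair was itself counted.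

For one more pair from the class, take the difference in the conductor-like model of toluene to be its value in the gas phase: within 0.5 kcal/mol of that value eight times out of ten; of the 144 ranked pairs the ranking survives in 137; one reaction energy alone shifts by 0.5 kcal/mol in the median, more than the 0.3 kcal/mol of a difference but short of double; the counts compare one setting with the other and give no verdict on the continuum model.

This pair's own difference changes by 0.3 kcal/mol between the two settings, within the rule's 0.5 kcal/mol; in the gas phase as in the conductor-like model of toluene, the lower reaction energy belongs to the tert-butyl member.

How often such an estimate holds was counted on some computed cases of the class; for further cases it may hold less often.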